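What could the forecaster see, and what was hidden from it? It saw the two drawn molecules, the ring they give, and the list of bonds that change. It saw no energy, no length and no bond order. The reaction is `CC(C)(C)[CH:4]=[N+:3]=[N-:6].N#C[C:7]#[C:8]C#N>>CC(C)(C)[C@H:4]1[N:3]=[N:6][C:8](C#N)=[C:7]1C#N`, and partner A is `CC(C)(C)[CH:4]=[N+:3]=[N-:6]`, which bears N3, C4 and N6, and partner B is `N#C[C:7]#[C:8]C#N`, which bears C7 and C8. On the drawing C4 carries a tert-butyl group and a hydrogen, N3 sits between C4 and N6, and each of C7 and C8 carries a cyano group. C4-C7 forms and N6-C8 forms, and the product holds a ring of five atoms.

How did the forecaster get from there to a barrier? The forecaster reasoned that the alkyl group on C4 would push up the highest occupied orbital of the diazo compound. It reasoned that the two cyano groups would pull down the lowest empty orbital of the alkyne. Such a pairing, in the forecaster's view, should give a small barrier. The forecaster thought that contact between the tert-butyl group and the alkyne would help further.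

What of the two new bonds? The forecaster argued that the alkyne is symmetric, so that any difference between the two contacts should come from the diazo compound. It reasoned that C4 would be the more nucleophilic end. The carbon-carbon contact was therefore expected to be the shorter of the two, and the nitrogen-carbon contact was expected to be noticeably longer. The forecaster concluded that a small barrier before a strongly exothermic ring closure should put the transition state early, with both contacts expected to be long against their final values.

Now the calculation, and the geometry comes before any energy. What has to be known about the carbon-carbon contact is its length at the saddle point, and the optimised structure has a C4-C7 distance of 2.25 Å at the transition state. On that contact, the forecast of 2.22 Å for C4-C7 came out 0.03 Å too short, which counts as a hit. The same question goes to the nitrogen end, where the saddle point shows an N6-C8 distance of 2.38 Å. The forecast of 2.60 Å for N6-C8 came out 0.22 Å too long. For scale, the finished ring has a C4-C7 distance of 1.50 Å at the product end of the path and an N6-C8 distance of 1.43 Å.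

A length alone does not say how much bonding is there, and for that a definition is needed: by bond order is meant the Wiberg bond order in the IAO basis, by charge the IAO charge, at B3LYP-D3(BJ)/def2-SVP. With that settled, C4-C7 has made 29% of its change in bond order at the transition state, and N6-C8 has made 18% of its change in bond order. A single figure for both is also at hand: on average the two forming bonds stand at 24% of their change in bond order. As to where the saddle point lies on the path, the blind forecast that the transition state would be early holds: this is an early transition state.

How much does it cost to bring the two molecules into that shape, and what comes back? Any answer needs a convention: what follows is electronic energy at PBE0-D3(BJ)/def2-TZVP on geometries from B3LYP-D3(BJ)/def2-SVP in the gas phase wherever nothing else is named, with each barrier counted from the separated molecules. In the calculation, the 12.0 kcal/mol of electronic energy to distort partner A, the 12.8 kcal/mol of electronic energy to distort partner B and the electronic interaction energy of -23.0 kcal/mol between them add up to the barrier of 1.8 kcal/mol in electronic energy above the separated molecules at B3LYP-D3(BJ)/def2-SVP in the gas phase. Does electron density move between the molecules on the way? It does: partner A has given up 0.29 e of charge at the transition state.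

How firm is the height of the barrier when the method is changed on the same geometry? One other functional gives a barrier in electronic energy above the separated molecules at ωB97X-D/def2-TZVP//B3LYP-D3(BJ)/def2-SVP in the gas phase that comes to 5.8 kcal/mol. What lies beyond the saddle point is a reaction energy in electronic energy between the separate, relaxed molecules of the two sides at PBE0-D3(BJ)/def2-TZVP//B3LYP-D3(BJ)/def2-SVP in the gas phase that comes to -61.3 kcal/mol. The climb to the saddle point comes out as a barrier in electronic energy above the separated molecules at PBE0-D3(BJ)/def2-TZVP//B3LYP-D3(BJ)/def2-SVP in the gas phase that comes to 1.6 kcal/mol. Against that value, the blind forecast of 6.0 kcal/mol for the barrier in electronic energy above the separated molecules at PBE0-D3(BJ)/def2-TZVP//B3LYP-D3(BJ)/def2-SVP in the gas phase came out 4.4 kcal/mol too high.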